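In the ring closure drawn as `C[Si](C)(C)Oc1cnc[c:1]([N:9]=[N+:5]=[N-:8])[n:6]1>>C[Si](C)(C)Oc1cnc[c:1]2[n:9][n:5][n:8][n:6]12`, the bond that has to be made is N6-N8, and no bond is marked as breaking. Where bond orders are meant, the bond orders are of Wiberg's kind, in the IAO basis, at B3LYP-D3(BJ)/def2-SVP. In the same closure C1-N9 gains double-bond character. The reactant, here `C[Si](C)(C)Oc1cnc[c:1]([N:9]=[N+:5]=[N-:8])[n:6]1`, carries an azide chain on C1, and that chain runs from N9 through N5 to N8. As drawn, N5 bears a formal positive charge, N8 bears a formal negative charge, and N6 is an uncharged ring nitrogen bonded to C1. The product, here `C[Si](C)(C)Oc1cnc[c:1]2[n:9][n:5][n:8][n:6]12`, shows no formal charge on these atoms, and the chain has become part of a ring through C1, N9, N5, N8 and N6. Each drawn product contains a six-membered ring fused to a five-membered ring that holds four nitrogen atoms, and the two rings share one carbon-nitrogen bond.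

All eleven members undergo this same change, with the same labels on the same atoms. What differs is one group, on the unlabelled ring carbon bonded to N6. That carbon stands two ring bonds from C1, and N6 therefore lies between the carbon with the azide chain and the carbon with the varied group. The nitrogen that takes the new bond is thus a direct neighbour of the carbon that bears the varied group. Sorted by the atom that joins the group to the ring, the members fall into two sets. Oxygen does the joining in three of them: behind that oxygen stands silicon in the trimethylsiloxy group, a benzene ring in the phenoxy group and a branched carbon in the isopropoxy group. Carbon does the joining in the other eight. Among these, the tert-butyl group has a carbon with no hydrogen on it, the isopropyl and cyclobutyl groups have a carbon with one hydrogen, and the isobutyl and acetoxymethyl groups have a methylene carbon. The dimethylcarbamoyl and ethoxycarbonyl groups are joined through a carbonyl carbon, and the 2-furyl group through a carbon of its own ring, next to the oxygen of that ring.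

How high is the barrier to forming N6-N8 in each member, and which other quantity changes along with it? For the numbers that take up these questions, unless the sentence names something else, read every energy as electronic energy at ωB97M-V/def2-TZVP on geometries from B3LYP-D3(BJ)/def2-SVP in the gas phase and every barrier as measured from the minimum at the reactant end of the path. The energy balance of the closure comes in here, one set of groups at a time. The calculation finds a reaction energy for the trimethylsiloxy member of 3.5 kcal/mol in electronic energy between the minima at the two ends of the path at ωB97M-V/def2-TZVP//B3LYP-D3(BJ)/def2-SVP in the gas phase. With a benzene ring on the oxygen there is a reaction energy for the phenoxy member of 4.2 kcal/mol in electronic energy between the minima at the two ends of the path at ωB97M-V/def2-TZVP//B3LYP-D3(BJ)/def2-SVP in the gas phase. The third group joined through oxygen brings a reaction energy for the isopropoxy member of 5.1 kcal/mol in electronic energy between the minima at the two ends of the path at ωB97M-V/def2-TZVP//B3LYP-D3(BJ)/def2-SVP in the gas phase. Turning to the groups joined through carbon, the tert-butyl case has a reaction energy for the tert-butyl member of -3.3 kcal/mol in electronic energy between the minima at the two ends of the path at ωB97M-V/def2-TZVP//B3LYP-D3(BJ)/def2-SVP in the gas phase. The branched isopropyl group comes with a reaction energy for the isopropyl member of -3.5 kcal/mol in electronic energy between the minima at the two ends of the path at ωB97M-V/def2-TZVP//B3LYP-D3(BJ)/def2-SVP in the gas phase. Its ring-shaped counterpart shows a reaction energy for the cyclobutyl member of -3.5 kcal/mol in electronic energy between the minima at the two ends of the path at ωB97M-V/def2-TZVP//B3LYP-D3(BJ)/def2-SVP in the gas phase. Of the two groups with a methylene carbon on the ring, one has a reaction energy for the isobutyl member of -4.6 kcal/mol in electronic energy between the minima at the two ends of the path at ωB97M-V/def2-TZVP//B3LYP-D3(BJ)/def2-SVP in the gas phase. The other, with its ester oxygen on that methylene, has a reaction energy for the acetoxymethyl member of -3.2 kcal/mol in electronic energy between the minima at the two ends of the path at ωB97M-V/def2-TZVP//B3LYP-D3(BJ)/def2-SVP in the gas phase. A carbonyl carbon on the ring appears with a reaction energy for the dimethylcarbamoyl member of -2.0 kcal/mol in electronic energy between the minima at the two ends of the path at ωB97M-V/def2-TZVP//B3LYP-D3(BJ)/def2-SVP in the gas phase. Its partner in that set has a reaction energy for the ethoxycarbonyl member of 0.3 kcal/mol in electronic energy between the minima at the two ends of the path at ωB97M-V/def2-TZVP//B3LYP-D3(BJ)/def2-SVP in the gas phase. The remaining group, joined through its own ring, comes with a reaction energy for the 2-furyl member of -2.5 kcal/mol in electronic energy between the minima at the two ends of the path at ωB97M-V/def2-TZVP//B3LYP-D3(BJ)/def2-SVP in the gas phase.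

With these eleven values in place, the barrier can be set beside them. Across the series the barrier in electronic energy above the minimum at the reactant end of the path at ωB97M-V/def2-TZVP//B3LYP-D3(BJ)/def2-SVP in the gas phase goes up as the reaction energy in electronic energy between the minima at the two ends of the path at ωB97M-V/def2-TZVP//B3LYP-D3(BJ)/def2-SVP in the gas phase goes up. A line through the 11 members gives the barrier in electronic energy above the minimum at the reactant end of the path at ωB97M-V/def2-TZVP//B3LYP-D3(BJ)/def2-SVP in the gas phase a slope of 0.4 kcal/mol per kcal/mol against the reaction energy in electronic energy between the minima at the two ends of the path at ωB97M-V/def2-TZVP//B3LYP-D3(BJ)/def2-SVP in the gas phase, with r squared 0.89 and a scatter of 0.5 kcal/mol. A line of this kind can be tried on a member left out when it is drawn, here the isopropoxy group. A line against the reaction energy in electronic energy between the minima at the two ends of the path at ωB97M-V/def2-TZVP//B3LYP-D3(BJ)/def2-SVP in the gas phase that was fitted without the isopropoxy member puts the barrier in electronic energy above the minimum at the reactant end of the path at ωB97M-V/def2-TZVP//B3LYP-D3(BJ)/def2-SVP in the gas phase of that member at 24.0 kcal/mol, which came out 0.7 kcal/mol too high.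

The barriers themselves come next, set by set. For the groups joined through oxygen, the highest barriers in electronic energy above the minimum at the reactant end of the path at ωB97M-V/def2-TZVP//B3LYP-D3(BJ)/def2-SVP in the gas phase in the series are about the same: 24.1 kcal/mol for the trimethylsiloxy member, 23.3 kcal/mol for the isopropoxy member and 23.2 kcal/mol for the phenoxy member. Across the eleven members the calculation spans a range of 4.2 kcal/mol between the lowest and the highest value of the barrier in electronic energy above the minimum at the reactant end of the path at ωB97M-V/def2-TZVP//B3LYP-D3(BJ)/def2-SVP in the gas phase in the series. Among the saturated groups joined through carbon, the barrier in electronic energy above the minimum at the reactant end of the path at ωB97M-V/def2-TZVP//B3LYP-D3(BJ)/def2-SVP in the gas phase for the tert-butyl member, 19.9 kcal/mol, and that for the isopropyl member, 20.2 kcal/mol, are about the same. The cyclobutyl and isobutyl groups stand side by side: the barrier in electronic energy above the minimum at the reactant end of the path at ωB97M-V/def2-TZVP//B3LYP-D3(BJ)/def2-SVP in the gas phase for the cyclobutyl member, 20.2 kcal/mol, and that for the isobutyl member, 20.1 kcal/mol, are about the same. The acetoxymethyl group, the remaining saturated one, shows a 20.6 kcal/mol barrier in electronic energy above the minimum at the reactant end of the path at ωB97M-V/def2-TZVP//B3LYP-D3(BJ)/def2-SVP in the gas phase for the acetoxymethyl member. For one carbonyl group and the group joined through its own ring, the barrier in electronic energy above the minimum at the reactant end of the path at ωB97M-V/def2-TZVP//B3LYP-D3(BJ)/def2-SVP in the gas phase for the ethoxycarbonyl member, 21.0 kcal/mol, and that for the 2-furyl member, 20.8 kcal/mol, are about the same. The other carbonyl group comes with a 21.0 kcal/mol barrier in electronic energy above the minimum at the reactant end of the path at ωB97M-V/def2-TZVP//B3LYP-D3(BJ)/def2-SVP in the gas phase for the dimethylcarbamoyl member.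

Does the reaction energy go along with the barrier here?

Among the eleven members, in every pair that differs in both, the lower barrier in electronic energy above the minimum at the reactant end of the path at ωB97M-V/def2-TZVP//B3LYP-D3(BJ)/def2-SVP in the gas phase goes with the lower reaction energy between the minima at the two ends of the path.

Now the distance N6-N8 at the transition state, and the place of each transition state on the path. The optimised structures of the groups joined through oxygen have N6-N8 at 1.89 Å at the transition state of the trimethylsiloxy member, N6-N8 at 1.86 Å at the transition state of the phenoxy member and N6-N8 at 1.88 Å at the transition state of the isopropoxy member. Along the path, the transition state of the trimethylsiloxy member is central, the transition state of the phenoxy member is central and the transition state of the isopropoxy member is central. Three of the saturated groups joined through carbon come with N6-N8 at 1.96 Å at the transition state of the tert-butyl member, N6-N8 at 1.96 Å at the transition state of the isopropyl member and N6-N8 at 1.96 Å at the transition state of the cyclobutyl member. For these three, the transition state of the tert-butyl member is early, the transition state of the isopropyl member is early and the transition state of the cyclobutyl member is early. The two groups with a methylene carbon on the ring have N6-N8 at 1.97 Å at the transition state of the isobutyl member and N6-N8 at 1.94 Å at the transition state of the acetoxymethyl member. Of this pair, the transition state of the isobutyl member is early, and the transition state of the acetoxymethyl member is early. The carbonyl groups and the group joined through its own ring show N6-N8 at 1.94 Å at the transition state of the dimethylcarbamoyl member, N6-N8 at 1.93 Å at the transition state of the ethoxycarbonyl member and N6-N8 at 1.95 Å at the transition state of the 2-furyl member. In this last set, the transition state of the dimethylcarbamoyl member is early, the transition state of the ethoxycarbonyl member is early and the transition state of the 2-furyl member is early.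

Does the N6-N8 distance at the transition state go along with the barrier?

Among the eleven members, in every pair that differs in both, the lower barrier in electronic energy above the minimum at the reactant end of the path at ωB97M-V/def2-TZVP//B3LYP-D3(BJ)/def2-SVP in the gas phase goes with the longer N6-N8 distance at the transition state; in two further pairs the barrier differs though that distance does not.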